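`O=[C:9]=[CH:4]Cl.COC(=O)OC[CH:6]=[O:2]`

Chlorine and one hydrogen sit on C4 of the ketene, and C4 is doubly bonded to C9, which also carries a doubly bonded oxygen; on the other partner, the aldehyde carbon C6 carries O2, one hydrogen and a methylene group, and that methylene is bound through an oxygen to a methyl carbonate group: `O=[C:9]=[CH:4]Cl.COC(=O)OC[CH:6]=[O:2]>>COC(=O)OC[C@H:6]1[C@@H:4](Cl)[C:9](=O)[O:2]1`. As drawn, from left to right, this step is a [2+2] cycloaddition of a ketene with a carbonyl compound to a beta-lactone. The left side holds chloroketene and an aldehyde that also carries a carbonate ester; the right side holds one molecule, `COC(=O)OC[C@@H:6]1[O:2][C:9](=O)[C@@H:4]1Cl`, which contains every atom of both partners. Its four-membered ring consists of three carbons and one oxygen. Two bonds are new on the product side: C4-C6 joins the chlorine-bearing carbon of the ketene to the aldehyde carbon, and C9-O2 joins the carbonyl carbon of the ketene to the aldehyde oxygen. No atom leaves either partner, and no connection between two atoms is gone; C4-C9 drops to a single bond, and C6-O2 drops to a single bond. C9 is now the carbonyl carbon of a lactone. C4 and C6 each bear four different groups in the product, and the drawing fixes the configuration at both. The comparison is of electronic energies in the gas phase; by reaction energy is meant the difference between the separate, relaxed molecules of the two sides; both levels are run on one set of geometries, from B3LYP-D3(BJ)/def2-SVP. From B3LYP/def2-SVP to B3LYP-D3(BJ)/def2-SVP this step's reaction energy goes from -33.2 kcal/mol to -38.0 kcal/mol: a shift of -4.8 kcal/mol. Within the class, over 383 counted steps, the median shift is -5.6 kcal/mol and eight of ten fall between -7.2 kcal/mol and -4.3 kcal/mol; this step is among those counted and lies inside that span. On a further step of the class, the estimate of the reaction energy at B3LYP-D3(BJ)/def2-SVP is the value at B3LYP/def2-SVP less 5.6 kcal/mol, give or take 1.6 kcal/mol (how far that span reaches from its median); it is the shift's spread that the margin measures: how near either level comes to the true value is another matter. On this step: -33.2 kcal/mol less 5.6 kcal/mol gives -38.8 kcal/mol, where B3LYP-D3(BJ)/def2-SVP gives -38.0 kcal/mol; the difference, 0.8 kcal/mol, is inside the margin.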